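`COC(=O)[C:5](C#N)=[N+:3]=[N-:6].COC[C:4]#[CH:8]`

Let us start with the bonds. C5-C8 forms and N6-C4 forms; those are the two new links between the diazo compound `COC(=O)[C:5](C#N)=[N+:3]=[N-:6]` and the alkyne `COC[C:4]#[CH:8]`. C5 is the diazo carbon, and it carries the cyano group and the methyl ester group. N3 sits between C5 and the terminal nitrogen N6. On the alkyne, C8 is the end that bears hydrogen, and C4 bears the methoxymethyl group. In the drawn structures C5-N3 drops to a single bond, and the triple bond C8-C4 goes to a double bond. What we get is `COC[C:4]1=[CH:8][C@:5](C#N)(C(=O)OC)[N:3]=[N:6]1`, a five-membered ring as drawn, with C5 now holding four substituents.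

At the saddle point the reacting atoms C5, N3, N6, C4 and C8 form a ring of five atoms, with the ester carbonyl group s-trans to the C5-N3 bond. The saddle point and the minima on both sides of it are optimised at B3LYP-D3(BJ)/def2-SVP in the gas phase, and every other level we write down is a single point on those structures.

Now the questions for the board. How high is the barrier at the geometry's own level? What do the other levels give for the same step? How does the reaction energy come out at each of them?

Here is our convention for the energies: unless something else is named, an energy here is an electronic energy at B3LYP-D3(BJ)/def2-SVP in the gas phase, and a barrier is counted from the separated molecules.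

For the climb, keeping the structures of the saddle point and of the minima on both sides as B3LYP-D3(BJ)/def2-SVP gave them, the barrier in electronic energy above the separated molecules in the gas phase is 15.0 kcal/mol at B3LYP-D3(BJ)/def2-SVP, 20.1 kcal/mol at B3LYP/6-31G(d), 18.0 kcal/mol at B3LYP-D3(BJ)/def2-TZVP, 14.4 kcal/mol at PBE0-D3(BJ)/def2-SVP, 16.8 kcal/mol at PBE0-D3(BJ)/def2-TZVP and 19.3 kcal/mol at ωB97X-D/def2-SVP.

Next, the reaction energies, in the same order. At the geometry's own level we find a reaction energy of -41.6 kcal/mol in electronic energy between the separate, relaxed molecules of the two sides at B3LYP-D3(BJ)/def2-SVP in the gas phase. The second entry is a reaction energy of -38.2 kcal/mol in electronic energy between the separate, relaxed molecules of the two sides at B3LYP/6-31G(d)//B3LYP-D3(BJ)/def2-SVP in the gas phase. Then we write a reaction energy of -35.6 kcal/mol in electronic energy between the separate, relaxed molecules of the two sides at B3LYP-D3(BJ)/def2-TZVP//B3LYP-D3(BJ)/def2-SVP in the gas phase. Then we have a reaction energy of -49.6 kcal/mol in electronic energy between the separate, relaxed molecules of the two sides at PBE0-D3(BJ)/def2-SVP//B3LYP-D3(BJ)/def2-SVP in the gas phase, and beside it a reaction energy of -45.3 kcal/mol in electronic energy between the separate, relaxed molecules of the two sides at PBE0-D3(BJ)/def2-TZVP//B3LYP-D3(BJ)/def2-SVP in the gas phase. The remaining entry is a reaction energy of -46.9 kcal/mol in electronic energy between the separate, relaxed molecules of the two sides at ωB97X-D/def2-SVP//B3LYP-D3(BJ)/def2-SVP in the gas phase.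

Now the shifts of the barrier against the geometry's own level, one line each. Going from B3LYP-D3(BJ)/def2-SVP to B3LYP/6-31G(d)//B3LYP-D3(BJ)/def2-SVP, in electronic energy in the gas phase, raises the barrier, counted from the separated molecules, by 5.1 kcal/mol. Going from B3LYP-D3(BJ)/def2-SVP to B3LYP-D3(BJ)/def2-TZVP//B3LYP-D3(BJ)/def2-SVP, in electronic energy in the gas phase, raises the barrier, counted from the separated molecules, by 3.0 kcal/mol. Going from B3LYP-D3(BJ)/def2-SVP to PBE0-D3(BJ)/def2-SVP//B3LYP-D3(BJ)/def2-SVP, in electronic energy in the gas phase, moves the barrier, counted from the separated molecules, by 0.6 kcal/mol, which counts as about the same. Going from B3LYP-D3(BJ)/def2-SVP to PBE0-D3(BJ)/def2-TZVP//B3LYP-D3(BJ)/def2-SVP, in electronic energy in the gas phase, raises the barrier, counted from the separated molecules, by 1.8 kcal/mol. Going from B3LYP-D3(BJ)/def2-SVP to ωB97X-D/def2-SVP//B3LYP-D3(BJ)/def2-SVP, in electronic energy in the gas phase, raises the barrier, counted from the separated molecules, by 4.3 kcal/mol.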